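`C[c:4]1[n:7][n:6][n:3](-c2cccc(-c3ccccc3)c2)[n:9]1`

A methyl group sits on C4 of the ring in `C[c:4]1[n:7][n:6][n:3](-c2cccc(-c3ccccc3)c2)[n:9]1`, and N3 carries an aryl group: a phenyl ring whose meta position bears a second phenyl ring. The step as drawn is `C[c:4]1[n:7][n:6][n:3](-c2cccc(-c3ccccc3)c2)[n:9]1>>C[C:4]#[N+:9][N-:3]c1cccc(-c2ccccc2)c1.[N:7]#[N:6]`. As drawn, from left to right, this step is a loss of dinitrogen from a 2,5-disubstituted tetrazole to a nitrile imine. The tetrazole ring holds five atoms, one carbon and four nitrogens, in the sequence C4, N7, N6, N3, N9, and it closes through the bond from N9 back to C4. N3 has three neighbours: N6, N9 and the attached carbon of the aryl group. With three single bonds at N3, the ring can be written in one way: double bonds at C4-N9 and N6-N7, and single bonds at C4-N7, at N3-N6 and between N3 and N9. The atoms N6, N7 and N9 bear no substituent. N6 and N7 are neighbours in the ring, and two bonds tie this pair to the remaining atoms: C4-N7 and N3-N6. Both of these bonds break in the step. N6-N7 rises to a triple bond, and the pair departs as dinitrogen. In the open-chain product, C4-N9 rises to a triple bond. C4 keeps its methyl group, N9 now bears a formal positive charge, and N3 bears a formal negative charge alongside its aryl group. On geometries from B3LYP-D3(BJ)/def2-SVP throughout: electronic energies in the gas phase, with barriers from the minimum at the reactant end of the path. -3.3 kcal/mol: by so much this step's barrier moves from B3LYP-D3(BJ)/def2-SVP, 39.2 kcal/mol, to B3LYP-D3(BJ)/def2-TZVP, 35.9 kcal/mol. Of its class 55 steps are computed alike: for them that move has a median of -3.4 kcal/mol, and eight of ten lie between -3.7 kcal/mol and -3.3 kcal/mol: this step lies at the upper edge of that span. A next step of this class computed alike: its barrier at B3LYP-D3(BJ)/def2-SVP plus the class's median, give or take 0.3 kcal/mol, is what to expect at B3LYP-D3(BJ)/def2-TZVP: it held in eight of ten or more of these steps. For this step too the sum came within the allowance: 35.8 kcal/mol, 0.1 kcal/mol from its barrier at B3LYP-D3(BJ)/def2-TZVP; taken as it is, the barrier at B3LYP-D3(BJ)/def2-SVP misses that at B3LYP-D3(BJ)/def2-TZVP by 3.3 kcal/mol; this step is one of the 55 steps counted.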